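Drawn with its labels, the case is `C/[N+:3]([CH2-:2])=[CH:1]/[C:10](C)=[O:9].CC[C:6]#[CH:8]>>CC[C:6]1=[CH:8][CH2:2][N:3](C)[C@@H:1]1[C:10](C)=[O:9]`. As drawn, from left to right, this step is a 1,3-dipolar cycloaddition of an azomethine ylide to an alkyne. In the ylide `[CH2-:2]/[N+:3](C)=[CH:1]\[C:10](C)=[O:9]`, C1 carries one hydrogen and an acetyl group, whose carbonyl carbon is C10 and whose oxygen is O9. N3, next to C1, carries a methyl group and a formal positive charge and is double-bonded to C1. C2, also bonded to N3, is a methylene end with a formal negative charge. The alkyne `[CH:8]#[C:6]CC` is terminal: C8 carries one hydrogen, and C6 carries an ethyl group. Two bonds form: C1-C6 joins the acetyl-bearing carbon of the ylide to the ethyl-bearing carbon of the alkyne, and C2-C8 joins the methylene end to the terminal carbon. C6-C8, a triple bond in the alkyne, is a double bond in `CC[C:6]1=[CH:8][CH2:2][N:3](C)[C@@H:1]1[C:10](C)=[O:9]`, a neutral molecule with a five-membered ring of C1, C6, C8, C2 and N3. The double bond between N3 and C1 in the ylide is a single bond there, and C1 is a stereocentre with one configuration drawn. The barriers told here are electronic energies, all at B3LYP-D3(BJ)/def2-SVP; every structure stays as optimised in the gas phase; a solvent model changes the energy alone; barriers are heights above the separated molecules. This step's barrier is 3.6 kcal/mol in the gas phase and 5.1 kcal/mol in a conductor-like polarizable continuum model of toluene: the change of medium shifts the barrier by +1.5 kcal/mol. Across the 142 steps counted in this class, the same change of medium shifts the barrier by +1.4 kcal/mol in the median, and by +1.0 kcal/mol to +1.7 kcal/mol in eight of ten; this step belongs to those counted and lies within that span. For a further step that belongs to this class, the barrier in the conductor-like model of toluene is estimated as the one in the gas phase plus 1.4 kcal/mol; the margin that goes with the estimate is 0.4 kcal/mol, the farthest that the span runs from its median; the margin is on the shift alone, not on how true the continuum model is. Worked through for this step, 3.6 kcal/mol plus 1.4 kcal/mol equals 5.0 kcal/mol, beside 5.1 kcal/mol computed in the conductor-like model of toluene, so that 0.1 kcal/mol lies between the two, inside the margin; without the 1.4 kcal/mol of the rule the gap is 1.5 kcal/mol.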